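A: The forecaster had the drawing and nothing else: no energy, no distance and no bond order from the calculation. The step as drawn is `O=C[C:2]1=[CH:4][C@@H:9](c2ccccc2)[S:5](=O)(=O)[CH2:8]1>>O=C[C:2](/[CH:4]=[CH:9]\c1ccccc1)=[CH2:8].O=[S:5]=O`.

B: What can be read off it?

A: The step drawn here, read from left to right, is a cheletropic loss of sulfur dioxide from a 3-sulfolene to a diene.

B: Walk me round the ring.

A: It has five atoms: S5, C9, C4, C2 and C8. S5 bears two oxygens, C9 bears a phenyl group, C2 bears a formyl group, and C8 is a methylene end. C2 and C4 share the ring double bond.

B: And what has to change?

A: C9-S5 and C8-S5 break. On the drawing, C4-C2 drops to a single bond. C9-C4 rises to a double bond, and so does C2-C8.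

B: Were the two breaking bonds expected to behave alike?

A: The forecaster thought not. It reasoned that the phenyl group should take up the developing p character at C9 as that bond stretches, and that C9-S5 should therefore be the more advanced bond.

B: And the other end?

A: C8 should have only the conjugation building up through C2, and the forecaster reasoned that this would develop more slowly. C8-S5 was thus expected to stay the shorter bond at the transition state.

B: How was the barrier estimated?

A: The forecaster argued that the formyl group and the benzylic position at C9 should bring the barrier below that of the bare ring. It also reasoned that two sigma bonds stretching at once would hold the barrier up.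

B: And the look of the transition state?

A: The forecaster judged it central. It reasoned that the ring double bond should have migrated only in part, and that the sulfur should still be clearly bonded at C8.

B: Now the calculation. Where do the two bonds start?

A: The optimised structure has a C9-S5 distance of 1.89 Å at the reactant end of the path and a C8-S5 distance of 1.84 Å.

B: And C9-S5 at the transition state?

A: The computed structure has a C9-S5 distance of 2.56 Å at the transition state. The forecast of 2.60 Å for C9-S5 came out 0.04 Å too long, which counts as a hit.

B: Then C8-S5.

A: Here the computed structure has a C8-S5 distance of 2.23 Å. The forecast of 2.25 Å for C8-S5 came out 0.02 Å too long, which counts as a hit.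

B: How far have the bonds come?

A: Bond orders are Wiberg bond orders in the IAO basis and charges are IAO charges, at B3LYP-D3(BJ)/def2-SVP. The two bonds to sulfur stand at C9-S5 with a bond order of 0.21 at the transition state and C8-S5 with a bond order of 0.39. The carbon chain shows C9-C4 with a bond order of 1.40, C2-C8 with a bond order of 1.31 and C4-C2 with a bond order of 1.41.

B: As a share of the whole change?

A: C9-S5 has covered 72% of the way to its product bond order, and C8-S5 has covered 48% of the way to its product bond order. On average the two breaking bonds stand at 60% of their change in bond order, and the calculation assigns a synchronicity of 0.80 at the transition state. The blind forecast that the transition state would be central holds: this is a central transition state.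

B: Where does the charge sit?

A: The calculation places 1.89 e on S5 at the reactant end of the path and 1.49 e on S5 at the transition state. The carbon with the phenyl group shows -0.29 e on C9 at the reactant end of the path and -0.14 e on C9 at the transition state. The methylene end shows -0.44 e on C8 at the reactant end of the path and -0.32 e on C8 at the transition state.

B: That leaves the energies.

A: Unless something else is named, an energy here is a free energy (harmonic, 1 M) at ωB97M-V/def2-TZVP on geometries from B3LYP-D3(BJ)/def2-SVP in the gas phase, and a barrier is counted from the minimum at the reactant end of the path. The step comes with a reaction energy of 9.3 kcal/mol in free energy (harmonic, 1 M) between the minima at the two ends of the path at ωB97M-V/def2-TZVP//B3LYP-D3(BJ)/def2-SVP in the gas phase.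

B: And how high is the climb?

A: Keeping the structures of the saddle point and of the minima on both sides as B3LYP-D3(BJ)/def2-SVP gave them, the barrier in free energy (harmonic, 1 M) above the minimum at the reactant end of the path in the gas phase is 16.4 kcal/mol at B3LYP-D3(BJ)/def2-SVP, 21.8 kcal/mol at B3LYP-D3(BJ)/def2-TZVP, 30.0 kcal/mol at PBE0-D3(BJ)/def2-TZVP, 31.9 kcal/mol at ωB97X-D/def2-TZVP and 32.0 kcal/mol at ωB97M-V/def2-TZVP. The blind forecast of 29.0 kcal/mol for the barrier in free energy (harmonic, 1 M) above the minimum at the reactant end of the path at ωB97M-V/def2-TZVP//B3LYP-D3(BJ)/def2-SVP in the gas phase came out 3.0 kcal/mol too low.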